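How high is the barrier that the acylated ring of this molecule must cross as it folds? The structure is `C1N(C)CC[CH:2](C1)[CH:1]1[CH2:5][CH2:8][N:6]([CH2:7][CH2:4]1)[C:3]([C@@H](c1ccccc1)NC(=O)c1cc2c(cc1)cc[nH]2)=[O:9]`. The step is a piperidine ring moving out of its chair. The ring in motion runs through C1, C4, C7, N6, C8 and C5, with C1 and N6 facing each other across it. The methylene carbons C4 and C5 flank C1, and the methylene carbons C7 and C8 flank N6. OrbMol v2 (a neural network potential) supplied geometries and energies. A single bond, C1-C2, joins the moving ring to the other piperidine, whose ring nitrogen carries a methyl group. N6 is bonded to the carbonyl carbon C3, which is double-bonded to O9, and the unit N6-C3-O9 forms a tertiary amide. Beyond C3 stands a stereogenic carbon that bears a phenyl ring and the nitrogen of a second amide, and the carbonyl of that amide is attached to the benzene ring of an indole whose nitrogen keeps its hydrogen. The drawing leaves several matters open. Which way does the substituent on C1 point at the start? What shape does the ring take at each end of the step? Does the geometry at N6 change as the ring folds, and does the amide stay aligned at the transition state? How far apart in energy do the end points lie? C2 on C1 is equatorial in the starting chair. From the chair the ring passes to a twist-boat. The sum of the three bond angles at N6 is about 360° in the chair, 360° at the saddle point and about 360° in the twist-boat. The potential approximates ωB97M-V/def2-TZVPD. At the transition state the twist about N6-C3 (zero when flat) comes to about 5°. Values are gas-phase electronic energy, counted from the first minimum, save where noted. The folding of the ring requires a climb of 6.6 kcal/mol in electronic energy to the saddle point, with 7.0 kcal/mol as the free energy of activation at 298 K (low modes after Grimme). The barrier is that of a single initial conformer. The second minimum sits 2.6 kcal/mol above the first in electronic energy. The profile also contains a barrier of 4.0 kcal/mol in electronic energy for the way back. In free energy at 298 K, the end minus the start is 3.0 kcal/mol. The inverted chair lies beyond this step and was not computed.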